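Question: how high is the barrier, and what does the transition state look like, when `[CH2:2]=[CH:1]CC(N)[CH:4](C)[NH2:3]` passes two of its own hydrogen atoms to its alkene end and becomes `[H]/N=C(\C)C(N)CCC`?

On seeing the structures, the forecaster pictured a double hydrogen transfer in a single event. It reasoned that the electrons would shift around the ring of reacting atoms and that no charges would separate. The drawn structures fix what has to happen. H4 sits on C4, the carbon that also bears a methyl group and the amino nitrogen N3. H3 sits on N3. C1 is the inner carbon of the alkene and C2 is its terminal methylene end. C4-H4 breaks and C1-H4 forms. N3-H3 breaks and C2-H3 forms. C4-N3 rises to a double bond, and C1-C2 drops to a single bond. At the saddle point the reacting atoms form a ring of six atoms.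

The forecaster reasoned that the height of the barrier would be set by the cost of stretching two sigma bonds at once and by the constraint of the cyclic arrangement. It argued that the short tether between C4 and C1 should keep this ring from relaxing, and that the barrier should go up for it. The forecaster thought that the methyl group and the neighbouring amino group would help the developing imine only slightly. It expected an energy release, since the two new bonds to carbon and the new pi bond were thought to outweigh what is given up. The forecaster concluded that a transfer of this kind, with ends of like weight, should pass through a transition state in the middle of the path. It therefore guessed that N3-H3 would be stretched while C2-H3 would still be long.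

Now the optimised saddle point, beginning with the hydrogen that leaves nitrogen. The breaking bond starts as N3-H3 measuring 1.02 Å at the reactant end of the path and appears as N3-H3 measuring 1.19 Å at the transition state. The forecast of 1.25 Å for N3-H3 is 0.06 Å longer than the calculated value and counts as a hit. On the receiving side of the same hydrogen, the structure has C2-H3 measuring 1.53 Å. For this contact, the forecast of 1.45 Å for C2-H3 is 0.08 Å shorter than the calculated value and counts as a hit. The other hydrogen lies between its two carbons with C4-H4 measuring 1.48 Å and C1-H4 measuring 1.30 Å.

How far have the bonds come at this point? By way of definition, charges are IAO charges and bond orders are Wiberg bond orders in the IAO basis, at B3LYP-D3(BJ)/def2-SVP. Among the bonds to H4, C4-H4 has made 61% of its change in bond order at the transition state, and C1-H4 has made 60% of its change in bond order. Among the bonds to H3, N3-H3 has made 36% of its change in bond order, and C2-H3 has made 34% of its change in bond order. Over the whole set, the four forming and breaking bonds have made 48% of their change in bond order on average. As to where the saddle point lies on the path, the blind forecast that the transition state would be central holds: the transition state is central.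

There remains the energy. Throughout, energies are given in electronic energy at ωB97M-V/def2-TZVP//B3LYP-D3(BJ)/def2-SVP in the gas phase, unless something else is named, and a barrier is counted from the minimum at the reactant end of the path. The step closes with a reaction energy of -9.3 kcal/mol in electronic energy between the minima at the two ends of the path at ωB97M-V/def2-TZVP//B3LYP-D3(BJ)/def2-SVP in the gas phase. The calculation yields a barrier in electronic energy above the minimum at the reactant end of the path at ωB97M-V/def2-TZVP//B3LYP-D3(BJ)/def2-SVP in the gas phase that comes to 58.5 kcal/mol. The blind forecast of 47.0 kcal/mol for the barrier in electronic energy above the minimum at the reactant end of the path at ωB97M-V/def2-TZVP//B3LYP-D3(BJ)/def2-SVP in the gas phase lies 11.5 kcal/mol under the calculated value.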